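`o1[cH:1][cH:9][cH:5][cH:10]1.O=C1C=C(Br)C(=O)[CH:4]=[CH:6]1`
`o1[cH:1][cH:9][cH:5][cH:10]1.O=C1C=CC(=O)[CH:2]=[C:11]1Br`

Student: When `[cH:5]1[cH:9][cH:1]o[cH:10]1` meets `O=C1C=CC(=O)C(Br)=C1`, which carbon-carbon double bond of the six-membered ring takes part, and does the addition go endo or exo?

Tutor: Begin with the bonds that any of the routes has to change. In `[cH:5]1[cH:9][cH:1]o[cH:10]1`, C1 and C10 are the two carbons joined to the oxygen, and each of them takes a new bond to the other ring. C1-C9 drops to a single bond, C5-C10 drops to a single bond, and C9-C5 rises to a double bond.

The other ring offers two sites. C6-C4 has a hydrogen on each carbon. C11-C2 has the bromine on C11 and a hydrogen on C2. If C6-C4 reacts, C1-C6 and C10-C4 are the new bonds, and C6-C4 drops to a single bond: `o1[cH:1][cH:9][cH:5][cH:10]1.O=C1C=C(Br)C(=O)[CH:4]=[CH:6]1>>O=C1C=C(Br)C(=O)[C@@H:4]2[C@H:10]3O[C@H:1]([CH:9]=[CH:5]3)[C@H:6]12`. If C11-C2 reacts, C1-C11 and C10-C2 are the new bonds, and C11-C2 drops to a single bond: `o1[cH:1][cH:9][cH:5][cH:10]1.O=C1C=CC(=O)[CH:2]=[C:11]1Br>>O=C1C=CC(=O)[C@@H:2]2[C@H:10]3O[C@H:1]([CH:9]=[CH:5]3)[C@:11]12Br`.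

Look at what each product keeps. In both, a new six-membered ring has appeared, with the oxygen bridging C1 and C10. In the first case the bromine stays on a double bond of the old ring. In the second case it sits on C11, a carbon that now has four single bonds.

Each site comes under two names. Path 1 is endo and path 2 is exo at C6 and C4, while path 3 is endo and path 4 is exo at C11 and C2. In all four, the reacting atoms form a ring of six atoms at the transition state.

That leaves three questions. How far has each new bond come at its transition state? How high is each barrier? What sets the four transition states apart?

For the first question we need a measure: by bond order is meant the Wiberg bond order in the IAO basis, by charge the IAO charge, at B3LYP-D3(BJ)/def2-SVP. Take the site with C6 and C4: C1-C6 stands at 53% of its change in bond order at the transition state of path 1, and C10-C4 stands at 48% of its change in bond order. Its exo partner reads like this: C1-C6 stands at 53% of its change in bond order at the transition state of path 2, and C10-C4 stands at 48% of its change in bond order. At the transition state of path 2, C1-C6 and C10-C4 are about equally far along.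

Now turn to the site with C11 and C2: C1-C11 stands at 40% of its change in bond order at the transition state of path 3, and C10-C2 stands at 58% of its change in bond order. Its exo partner has C1-C11 stands at 34% of its change in bond order at the transition state of path 4, and C10-C2 stands at 61% of its change in bond order. At the transition state of path 4, C1-C11 is less advanced than C10-C2. Over the whole set, the transition state is central in all four paths.

The second question needs an energy scale, and here it is: the level is ωB97M-V/def2-TZVP//B3LYP-D3(BJ)/def2-SVP in the gas phase and the energies are given in electronic energy, unless something else is named; a barrier is counted from the separated molecules. From that common zero, in rising order of the barrier in electronic energy above the separated molecules at ωB97M-V/def2-TZVP//B3LYP-D3(BJ)/def2-SVP in the gas phase: path 1, 13.2 kcal/mol; path 2, 14.6 kcal/mol; path 3, 16.1 kcal/mol, and path 4, 16.9 kcal/mol, about the same. The four paths span a range of 3.7 kcal/mol between the lowest and the highest value of the barrier in electronic energy above the separated molecules at ωB97M-V/def2-TZVP//B3LYP-D3(BJ)/def2-SVP in the gas phase in the series. Path 1 is favoured over path 2, of the paths computed. Between these two, the barrier in electronic energy above the separated molecules at ωB97M-V/def2-TZVP//B3LYP-D3(BJ)/def2-SVP in the gas phase of path 1 lies 1.4 kcal/mol below that of path 2.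

What sets the transition states apart? Start with the two carbons of the bromine-bearing ring that take the new bonds. Path 1 shows C6 with a charge of -0.19 e at the transition state of path 1 and C4 with a charge of -0.21 e. Path 2 shows C6 with a charge of -0.19 e at the transition state of path 2 and C4 with a charge of -0.20 e. Path 3 shows C11 with a charge of -0.14 e at the transition state of path 3 and C2 with a charge of -0.19 e. Path 4 shows C11 with a charge of -0.15 e at the transition state of path 4 and C2 with a charge of -0.18 e.

Next come the products, each set against the separated starting molecules. The calculation arranges them like this: in rising order of the reaction energy in electronic energy between the separate, relaxed molecules of the two sides at ωB97M-V/def2-TZVP//B3LYP-D3(BJ)/def2-SVP in the gas phase: path 1, -12.1 kcal/mol, and path 2, -11.9 kcal/mol, and path 3, -11.6 kcal/mol, and path 4, -11.6 kcal/mol, about the same.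

Finally, look at the barriers once more, this time as the geometry optimisation itself has them. Path 1 has an 11.4 kcal/mol barrier in electronic energy above the separated molecules at B3LYP-D3(BJ)/def2-SVP in the gas phase on path 1. Path 2 has a 12.5 kcal/mol barrier in electronic energy above the separated molecules at B3LYP-D3(BJ)/def2-SVP in the gas phase on path 2. Path 3 has a 14.4 kcal/mol barrier in electronic energy above the separated molecules at B3LYP-D3(BJ)/def2-SVP in the gas phase on path 3. Path 4 has a 14.0 kcal/mol barrier in electronic energy above the separated molecules at B3LYP-D3(BJ)/def2-SVP in the gas phase on path 4.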